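`N#Cc1ccc(/[CH:4]=[CH:1]/[CH2:8][B:6]2OCCO2)cc1`

Look at the drawing and start with the atoms that carry something. C8 is a methylene carbon, and it bears the boron atom B6. C4 bears one hydrogen and a benzene ring, and that ring has a cyano group para to C4. Between them stands C1, with one hydrogen of its own, joined to C4 by a double bond. The boron is part of a five-membered ring of two oxygens and two carbons. Here is the step as drawn: `N#Cc1ccc(/[CH:4]=[CH:1]/[CH2:8][B:6]2OCCO2)cc1>>N#Cc1ccc([C@@H:4]([CH:1]=[CH2:8])[B:6]2OCCO2)cc1`.

The step drawn here, read from left to right, is a 1,3-borotropic shift of an allylboron compound.

What has to change? Compare the two sides and you can read it off. The bond B6-C4 forms and the bond B6-C8 breaks. C8-C1 rises to a double bond, and C1-C4 drops to a single bond. The boron ring, the benzene ring and the cyano group stay as they are drawn.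

Two questions are open now. How high is the barrier for this shift of boron, and how far does that number differ from level to level? The saddle point and the minima on both sides were optimised at B3LYP-D3(BJ)/def2-SVP. Every other level you meet here is a single point on those structures. For what follows, the level is B3LYP-D3(BJ)/def2-SVP in the gas phase and the energies are given in electronic energy, unless something else is named; a barrier is counted from the reactant at its lowest located minimum.

For the passage of boron from C8 to C4, the calculation gives a 41.8 kcal/mol barrier in electronic energy above the reactant at its lowest located minimum at B3LYP-D3(BJ)/def2-SVP in the gas phase. Now remove the dispersion term and keep the basis set: you get a 44.3 kcal/mol barrier in electronic energy above the reactant at its lowest located minimum at B3LYP/def2-SVP//B3LYP-D3(BJ)/def2-SVP in the gas phase. Put the dispersion term back and change the basis set, and you meet a 42.8 kcal/mol barrier in electronic energy above the reactant at its lowest located minimum at B3LYP-D3(BJ)/6-31G(d)//B3LYP-D3(BJ)/def2-SVP in the gas phase. One more basis set brings a 44.0 kcal/mol barrier in electronic energy above the reactant at its lowest located minimum at B3LYP-D3(BJ)/def2-TZVP//B3LYP-D3(BJ)/def2-SVP in the gas phase.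

What about the two ends of the step? Take the reaction energies in the same order. You begin with a 6.3 kcal/mol reaction energy in electronic energy between the separate, relaxed molecules of the two sides at B3LYP-D3(BJ)/def2-SVP in the gas phase. Next stands an 8.4 kcal/mol reaction energy in electronic energy between the separate, relaxed molecules of the two sides at B3LYP/def2-SVP//B3LYP-D3(BJ)/def2-SVP in the gas phase. Then comes a 6.2 kcal/mol reaction energy in electronic energy between the separate, relaxed molecules of the two sides at B3LYP-D3(BJ)/6-31G(d)//B3LYP-D3(BJ)/def2-SVP in the gas phase. The last entry is a 6.2 kcal/mol reaction energy in electronic energy between the separate, relaxed molecules of the two sides at B3LYP-D3(BJ)/def2-TZVP//B3LYP-D3(BJ)/def2-SVP in the gas phase.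

Back to the barrier: what does each change of level amount to? Take the dispersion term again. At B3LYP-D3(BJ)/def2-SVP, in electronic energy, the D3(BJ) dispersion term lowers the barrier, counted from the reactant at its lowest located minimum, by 2.5 kcal/mol. And the basis set? Here, in electronic energy in the gas phase, the change from B3LYP-D3(BJ)/def2-SVP to B3LYP-D3(BJ)/def2-TZVP//B3LYP-D3(BJ)/def2-SVP raises the barrier, counted from the reactant at its lowest located minimum, by 2.2 kcal/mol.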